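We start with what the forecaster has in front of it: the structures, the bonds that change, the level, the medium and the question asked. What it lacks is any number from the calculation. No length, no energy and no bond order reaches it. We write the step on the board: `CC(C)O/[CH:6]=[CH:4]/[O:9][CH2:1][C:2]#[CH:7]>>CC(C)O[C@H:6]([CH:7]=[C:2]=[CH2:1])[CH:4]=[O:9]`.

The step drawn here, read from left to right, is a propargyl Claisen-type [3,3]-sigmatropic rearrangement to an allene.

Let us walk along the reactant slowly. C6 carries the isopropoxy group and a double bond to C4. C4 carries O9, O9 carries the methylene carbon C1, and C1 is joined to C2, the inner carbon of the alkyne, whose terminal carbon is C7. On the product side C6 bears the isopropoxy group, the aldehyde carbon C4 and C7, and C7 is the end of an allene that runs through C2 to C1. The new bond is C6-C7, and the bond lost is O9-C1. C4-O9 rises to a double bond and C6-C4 drops to a single bond. C1-C2 rises to a double bond, and C2-C7 goes from triple to double. The reacting atoms C6, C4, O9, C1, C2 and C7 form a ring of six atoms at the transition state.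

From these structures the forecaster reasoned that the isopropoxy group on C6 would lower the barrier by stabilising partial positive character at C6. It reasoned that the linear alkyne would have to bend to reach C6, and that this would add to the barrier. The forecaster concluded that the alkoxy group would offset this price in part. For the geometry, the forecaster pictured C6-C7 still long and O9-C1 stretched. It concluded that the bond orders would be balanced and that the transition state would be central.

Now we put the forecast down and take up the calculation. We need a convention for the energies: the level is ωB97M-V/def2-TZVP//B3LYP-D3(BJ)/def2-SVP in the gas phase and the energies are given in electronic energy, unless something else is named; a barrier is counted from the minimum at the reactant end of the path. Over the step as drawn, the calculation has a reaction energy in electronic energy between the minima at the two ends of the path at ωB97M-V/def2-TZVP//B3LYP-D3(BJ)/def2-SVP in the gas phase that comes to -21.3 kcal/mol. How high is the climb to the saddle point? On the geometries optimised at B3LYP-D3(BJ)/def2-SVP, the saddle point's and those of the minima on both sides, the barrier in electronic energy above the minimum at the reactant end of the path in the gas phase comes to 23.0 kcal/mol at B3LYP-D3(BJ)/def2-SVP, 23.5 kcal/mol at B3LYP/6-31G(d), 20.6 kcal/mol at B3LYP-D3(BJ)/6-31G(d), 28.8 kcal/mol at M06-2X/6-311+G(d,p) and 28.7 kcal/mol at ωB97M-V/def2-TZVP. The blind forecast of 31.0 kcal/mol for the barrier in electronic energy above the minimum at the reactant end of the path at ωB97M-V/def2-TZVP//B3LYP-D3(BJ)/def2-SVP in the gas phase came out 2.3 kcal/mol too high.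

What do the surroundings do to the barrier? Going from the gas phase to the SMD (solvation model based on density) continuum model of acetonitrile at B3LYP-D3(BJ)/def2-SVP, in electronic energy, moves the barrier, counted from the reactant at its lowest located minimum, by 0.2 kcal/mol, which counts as about the same. Going from the gas phase to the SMD (solvation model based on density) continuum model of toluene at B3LYP-D3(BJ)/def2-SVP, in electronic energy, moves the barrier, counted from the reactant at its lowest located minimum, by 0.3 kcal/mol, which counts as about the same.

Next comes the geometry of the saddle point, beginning with the bond that breaks. The path starts from an O9-C1 distance of 1.42 Å at the reactant end of the path, and the saddle point has an O9-C1 distance of 1.87 Å at the transition state. The forecast of 1.95 Å for O9-C1 came out 0.08 Å too long, which counts as a hit.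

Across the ring stands the bond that forms. The path ends with a C6-C7 distance of 1.52 Å at the product end of the path, and the saddle point has a C6-C7 distance of 2.28 Å at the transition state. The forecast of 2.25 Å for C6-C7 came out 0.03 Å too short, which counts as a hit.

We turn from lengths to bonding, and the bond orders are of Wiberg's kind, in the IAO basis and the charges are IAO charges, at B3LYP-D3(BJ)/def2-SVP. At the saddle point the two bonds drawn as forming and breaking carry a C6-C7 bond order of 0.27 at the transition state and an O9-C1 bond order of 0.48. On the oxygen side the ring has a C4-O9 bond order of 1.37 and a C6-C4 bond order of 1.41. On the alkyne side it has a C1-C2 bond order of 1.38 and a C2-C7 bond order of 2.47.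

How far has each drawn bond come? C6-C7 stands at 28% of its change in bond order, and O9-C1 stands at 50% of its change in bond order. At the transition state, O9-C1 is further along than C6-C7. The two bond orders are thus less balanced than the forecaster expected. On average the two forming and breaking bonds stand at 39% of their change in bond order at the transition state, with a synchronicity of 0.72 at the transition state. Along the path the bonds change in one stage. On the look of the saddle point as a whole: the blind forecast that the transition state would be central does not hold: the saddle point is early.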